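`COC(=O)C[S:2][O:8][CH2:4][C:7]#[C:1]C(=O)OC`

Question: when C1-S2 is made and C4-O8 is broken in `COC(=O)C[S:2][O:8][CH2:4][C:7]#[C:1]C(=O)OC>>COC(=O)C[S@:2]([C:1](C(=O)OC)=[C:7]=[CH2:4])=[O:8]`, what does each molecule look like, and what is drawn at each reacting atom?

The step drawn here, read from left to right, is a [2,3]-sigmatropic rearrangement of a propargylic sulfenate to an allenyl sulfoxide.

The reactant `COC(=O)C[S:2][O:8][CH2:4][C:7]#[C:1]C(=O)OC` is an open chain with a methyl ester group at each end. S2 carries two single bonds, one to O8 and one to a methylene carbon that bears one of the ester groups. O8 is bonded to S2 on one side and to C4, a second methylene carbon, on the other. C4 is joined by a single bond to C7, and C7 by a triple bond to C1, which bears the other ester group. At the transition state, S2, O8, C4, C7 and C1 form a ring of five atoms.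

The product `COC(=O)C[S@:2]([C:1](C(=O)OC)=[C:7]=[CH2:4])=[O:8]` is an open chain as well. C1 is bonded to S2 and to its ester group, and C1-C7 is drawn as a double bond. C7-C4 rises to a double bond, which gives an allene with C4 as its terminal methylene carbon. O8-S2 rises to a double bond, and O8 is bonded to S2 alone. S2 carries O8, C1 and the ester-bearing methylene carbon, and it is drawn as a stereocentre.

A reaction energy is the difference between the reactant and the product, each at its lowest located minimum; electronic energies in the gas phase are used throughout; one set of geometries, optimised at B3LYP-D3(BJ)/def2-SVP, serves both levels.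

At M06-2X/def2-TZVP this step's reaction energy is -5.2 kcal/mol; at ωB97M-V/def2-TZVP it is -7.8 kcal/mol: a shift of -2.6 kcal/mol.

In this class, with 138 steps counted, the same change of level shifts the reaction energy by -2.6 kcal/mol in the median, by -3.4 kcal/mol to -1.9 kcal/mol in eight of ten; among those counted, this step lies inside that span.

For a further step in this class, the reaction energy at ωB97M-V/def2-TZVP is estimated as the one at M06-2X/def2-TZVP less 2.6 kcal/mol, with a margin of 0.8 kcal/mol, as far as that span reaches from the median; what the margin covers is the shift's spread among the counted steps, not the error of either level.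

Worked on this step, -5.2 kcal/mol less 2.6 kcal/mol makes -7.8 kcal/mol: the value at ωB97M-V/def2-TZVP, to the tenth; if the 2.6 kcal/mol is left out, the gap comes to 2.6 kcal/mol.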